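Exam question: follow the reaction `C/[N:4]=[N+:6](\C)[N-:1]c1ccc(F)cc1.Br[C:3]#[CH:7]>>C[N:4]1[N:6](C)[N:1](c2ccc(F)cc2)[CH:7]=[C:3]1Br` along its path from the reactant end to the product end, and state where the transition state lies and how high the barrier is.

Answer: at the reactant end there are two molecules. The azimine `C/[N:4]=[N+:6](\C)[N-:1]c1ccc(F)cc1` holds a chain of three nitrogen atoms, N4, N6 and N1, in that sequence. N4 carries a methyl group and is doubly bonded to N6. N6 carries the second methyl group and the formal positive charge. N1 is singly bonded to N6, carries the formal negative charge and bears a benzene ring with fluorine para to the nitrogen. The alkyne `Br[C:3]#[CH:7]` has two carbon atoms joined by a triple bond: C3 bears the bromine and C7 the hydrogen.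

The ends of the nitrogen chain are N4 and N1, and the ends of the alkyne are C3 and C7. Two bonds form, N4-C3 and N1-C7, so a ring closes in `C[N:4]1[N:6](C)[N:1](c2ccc(F)cc2)[CH:7]=[C:3]1Br`: five atoms, N4, N6, N1, C7 and C3, with the bromine on C3, the methyl groups on N4 and N6 and the fluorinated aryl group on N1. In that ring N4-N6 drops to a single bond, and C3-C7 is drawn as a double bond. The step drawn here, read from left to right, is a 1,3-dipolar cycloaddition of an azimine to an alkyne. The path runs in one stage.

Now the path itself. By bond order is meant the Wiberg bond order in the IAO basis, by charge the IAO charge. Barriers are counted from the complex of the two partners; unless something else is named they are given in electronic energy, in the gas phase, at B3LYP-D3(BJ)/def2-SVP. The pairs to watch are N4 with C3, at one end of the chain, and N1 with C7, at the other. At 25% of the stretch of the path in which the bonds change the electronic energy at B3LYP-D3(BJ)/def2-SVP in the gas phase is 15.5 kcal/mol above the complex of the two partners, with N4-C3 at 2.26 Å (bond order 0.20), N1-C7 at 2.37 Å (0.17).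

Where does the transition state lie? The transition state lies at 39% of the stretch of the path in which the bonds change. How high is the barrier there? The calculation finds a barrier in electronic energy above the complex of the two partners at B3LYP-D3(BJ)/def2-SVP in the gas phase that comes to 17.6 kcal/mol. The same climb also comes out as a barrier in electronic energy above the complex of the two partners at ωB97M-V/def2-TZVP//B3LYP-D3(BJ)/def2-SVP in the gas phase that comes to 20.1 kcal/mol. How far have the changing bonds come at this saddle point? Judged by how far the bond changes have come at the transition state, 30% on average (under 40% early, over 60% late), the transition state is early; the per cent of the stretch says where it lies on the way, which is another measure.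

Past the transition state, the atoms to look at are again N4, C3, N1 and C7. At 49% of the stretch of the path in which the bonds change the electronic energy at B3LYP-D3(BJ)/def2-SVP in the gas phase is 15.7 kcal/mol above the complex of the two partners, with N4-C3 at 1.97 Å (bond order 0.52), N1-C7 at 2.11 Å (0.43).

The point at 49% of that stretch is not the path's end: its energy stands 62.6 kcal/mol above the minimum at the product end of the path. The step as a whole has a reaction energy in electronic energy between the minima at the two ends of the path at B3LYP-D3(BJ)/def2-SVP in the gas phase that comes to -46.9 kcal/mol.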